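Which bonds have to be made and broken in `C[S@@+:1]([CH2-:9])[CH2:5][CH3:4]>>C[S:1][CH3:9].[CH2:5]=[CH2:4]`?

The step drawn here, read from left to right, is an alpha',beta elimination of a free sulfonium ylide over five centres, the ylide carbon taking the beta hydrogen, giving an alkene and a sulfide.

H4-C9 forms, and it is the one new bond between named atoms. H4-C4 breaks, and C5-S1 breaks in the same step. C4-C5, drawn single on the left, rises to a double bond on the right.

What is the molecule on the left? It is `[CH2-:9][S@+:1](C)[CH2:5][CH3:4]`, the ylide, with a formal positive charge on S1 and a formal negative charge on C9. C5 and C4 are the two carbons of its ethyl group: C5 is the carbon bonded to S1, and C4 is the methyl end that carries H4.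

What stands on the right? There are two separate neutral molecules. One is `C[S:1][CH3:9]`, dimethyl sulfide, in which S1 carries no formal charge and C9 is a methyl carbon holding the former H4. The other is `[CH2:5]=[CH2:4]`, ethene, built from C5 and C4.

The two reaction energies told here are taken between the separate, relaxed molecules of the two sides, as the product side's energy less the reactant side's; throughout this class one molecule becomes two; the level is B3LYP-D3(BJ)/def2-SVP in the gas phase, for geometries and harmonic frequencies too. The correction of this step is -1.6 kcal/mol: its reaction energy is -29.0 kcal/mol in electronic energy and -30.6 kcal/mol with zero-point energy. Every vibration keeps some energy even at absolute zero, its zero-point energy; one molecule ends as two, so some vibrations have turned into free motion, and the product side holds less zero-point energy. Taking every class together, over 8,144 computed steps in which one molecule becomes two, none larger than 24 non-hydrogen atoms, the median of the corrections is -3.8 kcal/mol and four in five fall between -5.0 kcal/mol and -2.4 kcal/mol; for any such step of a class not counted here: take 3.8 kcal/mol off its electronic reaction energy; margin 1.4 kcal/mol. Among 50 counted steps of this class the median correction is -1.2 kcal/mol; -1.7 kcal/mol to -1.0 kcal/mol holds four in five; the step told here stands inside that range. The finer rule puts the reaction energy with zero-point energy of a further step of the class at its electronic reaction energy less 1.2 kcal/mol, margin 0.5 kcal/mol (how far that range reaches from its median); the margins told here describe the correction's spread, not the reaction energy's accuracy. Here the rule by the count of molecules yields -32.8 kcal/mol and the calculation -30.6 kcal/mol: a gap of 2.2 kcal/mol, outside that rule's margin of 1.4 kcal/mol. The class's rule yields -29.0 kcal/mol less 1.2 kcal/mol, that is -30.2 kcal/mol, and leaves 0.4 kcal/mol to the computed -30.6 kcal/mol: inside the class's margin of 0.5 kcal/mol; of the two the class's rule lands nearer.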